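The question: what barrier does each level of theory give for the step `CO[C:8]([O:4][C@H:7](c1cc(F)cc(F)c1)[CH:1]=[CH2:2])=[CH2:3]>>CO[C:8](=[O:4])[CH2:3][CH2:2]/[CH:1]=[CH:7]/c1cc(F)cc(F)c1`?

C3-C2 forms and O4-C7 breaks. C3 is a methylene end, joined by a double bond to C8, which carries the methoxy group and O4. C2 is the methylene end of the double bond to C1, and C1 is joined to C7, which bears O4 and the difluorophenyl ring. A chain of six atoms thus runs from C3 through C8, O4, C7 and C1 to C2. In the same step C8-O4 rises to a double bond, C7-C1 rises to a double bond, C3-C8 drops to a single bond and C1-C2 drops to a single bond. The step drawn here, read from left to right, is a Claisen-type [3,3]-sigmatropic rearrangement of an allyl vinyl or allyl aryl ether, sulfide or amine.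

The saddle point and the minima on both sides were optimised at B3LYP-D3(BJ)/def2-SVP, and every other level is a single point on those geometries. At the saddle point the reacting atoms form a ring of six atoms, in the shape of a boat. What does going to each other level do to the barrier? What barrier and what reaction energy stand at each level? For all that comes now, the level is B3LYP-D3(BJ)/def2-SVP in the gas phase, the energies are given in electronic energy and a barrier is counted from the reactant at its lowest located minimum, unless something else is named.

The level that keeps the functional and takes a new basis set comes first. In electronic energy in the gas phase, the change from B3LYP-D3(BJ)/def2-SVP to B3LYP-D3(BJ)/def2-TZVP//B3LYP-D3(BJ)/def2-SVP lowers the barrier, counted from the reactant at its lowest located minimum, by 1.8 kcal/mol. A new functional on that basis set is next. In electronic energy in the gas phase, the change from B3LYP-D3(BJ)/def2-SVP to PBE0-D3(BJ)/def2-TZVP//B3LYP-D3(BJ)/def2-SVP raises the barrier, counted from the reactant at its lowest located minimum, by 1.8 kcal/mol. A third functional on that basis set is the next case. In electronic energy in the gas phase, the change from B3LYP-D3(BJ)/def2-SVP to ωB97M-V/def2-TZVP//B3LYP-D3(BJ)/def2-SVP raises the barrier, counted from the reactant at its lowest located minimum, by 6.2 kcal/mol. The remaining level has another functional and another basis set. In electronic energy in the gas phase, the change from B3LYP-D3(BJ)/def2-SVP to M06-2X/6-311+G(d,p)//B3LYP-D3(BJ)/def2-SVP raises the barrier, counted from the reactant at its lowest located minimum, by 6.7 kcal/mol.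

Now the barriers themselves, in the same order of levels. The starting point is a 19.1 kcal/mol barrier in electronic energy above the reactant at its lowest located minimum at B3LYP-D3(BJ)/def2-SVP in the gas phase. The first single point gives the step a 17.3 kcal/mol barrier in electronic energy above the reactant at its lowest located minimum at B3LYP-D3(BJ)/def2-TZVP//B3LYP-D3(BJ)/def2-SVP in the gas phase. The second gives it a 20.9 kcal/mol barrier in electronic energy above the reactant at its lowest located minimum at PBE0-D3(BJ)/def2-TZVP//B3LYP-D3(BJ)/def2-SVP in the gas phase. With the third the step has a 25.3 kcal/mol barrier in electronic energy above the reactant at its lowest located minimum at ωB97M-V/def2-TZVP//B3LYP-D3(BJ)/def2-SVP in the gas phase. The fourth single point gives a 25.8 kcal/mol barrier in electronic energy above the reactant at its lowest located minimum at M06-2X/6-311+G(d,p)//B3LYP-D3(BJ)/def2-SVP in the gas phase.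

What remains is the product, with its ester group and the double bond between C1 and C7. The step has a reaction energy of -39.2 kcal/mol in electronic energy between the reactant and the product, each at its lowest located minimum at B3LYP-D3(BJ)/def2-SVP in the gas phase. The first single point gives a reaction energy of -39.4 kcal/mol in electronic energy between the reactant and the product, each at its lowest located minimum at B3LYP-D3(BJ)/def2-TZVP//B3LYP-D3(BJ)/def2-SVP in the gas phase. The second gives a reaction energy of -40.8 kcal/mol in electronic energy between the reactant and the product, each at its lowest located minimum at PBE0-D3(BJ)/def2-TZVP//B3LYP-D3(BJ)/def2-SVP in the gas phase. The third gives a reaction energy of -38.2 kcal/mol in electronic energy between the reactant and the product, each at its lowest located minimum at ωB97M-V/def2-TZVP//B3LYP-D3(BJ)/def2-SVP in the gas phase. The fourth gives a reaction energy of -37.5 kcal/mol in electronic energy between the reactant and the product, each at its lowest located minimum at M06-2X/6-311+G(d,p)//B3LYP-D3(BJ)/def2-SVP in the gas phase.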